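A: Take the groups on the reacting atoms in `COC(=O)O[C:7]1=[C:1](C(F)(F)F)[CH2:2][S:4](=O)(=O)[CH2:8]1>>COC(=O)O[C:7]([C:1](C(F)(F)F)=[CH2:2])=[CH2:8].O=[S:4]=O`. C7 carries the oxygen of the methyl carbonate group, and C1, its double-bond partner, carries the trifluoromethyl group.

B: And the sulfur?

A: S4 bears two oxo oxygens and stands between the methylene carbons C2 and C8, so the drawn ring runs C7, C1, C2, S4, C8 and back to C7. That ring has five members, all of them carbon except S4.

B: What are the neighbours of the two methylene carbons?

A: C2 is bonded to C1 and S4, and C8 is bonded to C7 and S4. Each methylene carries two hydrogens and nothing beyond them.

B: Which atoms leave the ring?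

A: S4 leaves with its two oxygens, as sulfur dioxide. C2-S4 breaks and C8-S4 breaks, and the ring opens.

B: What becomes of the four carbons that remain?

A: They stay linked as a chain, C2, C1, C7, C8. C2-C1 rises to a double bond, C7-C8 rises to a double bond, and C1-C7 drops to a single bond. The result is a diene with two methylene ends, C2 and C8.

B: Where do the two substituents end up?

A: The trifluoromethyl group stays on C1 and the carbonate oxygen stays on C7, so both stand on the inner carbons of the diene.

B: Does the carbonate group change in any way?

A: As drawn, every bond of the carbonate group and of the trifluoromethyl group is the same on both sides of the arrow.

B: So this step takes one ring to two molecules, the diene and sulfur dioxide.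

A: Energies are electronic, at B3LYP-D3(BJ)/def2-SVP; the barrier is counted from the minimum at the reactant end of the path; each number in a solvent rests on single points at the gas-phase geometries and is set against the gas phase; 0.5 kcal/mol or less counts as about the same.

B: The calculation finds a barrier of 19.6 kcal/mol in the gas phase.

A: With the conductor-like model, acetonitrile raises the barrier by 1.0 kcal/mol; toluene raises it by 0.6 kcal/mol.

B: With SMD, acetonitrile raises the barrier by 1.2 kcal/mol; toluene raises it by 0.8 kcal/mol.

A: Which of the two continuum models is used, the conductor-like one or SMD, moves the barrier by no more than 0.5 kcal/mol for either solvent.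

B: The charges are IAO charges.

A: The labelled atoms are the ring atoms as drawn, C1, C2, S4, C7 and C8; at them C2-S4 and C8-S4 break, C2-C1 and C7-C8 each rise to a double bond, and C1-C7 drops to a single bond.

B: At the transition state the labelled atoms bear 0.64 e less charge, signs aside, than at the reactant end of the path.

A: Take 100 steps computed alike whose labelled atoms bear over 0.10 e less charge, signs aside, at the transition state: acetonitrile in the conductor-like model lowers the barrier in 31 of them, leaves it about the same in 35 and raises it in 34; this step is among the 34 with the higher barrier; in SMD acetonitrile raises this step's barrier. This step's gas-phase barrier is better taken from ωB97M-V/def2-TZVP, which on the same geometries gives 33.5 kcal/mol.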